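`CCCN(C[C:3](C)=[O:2])N=O.[MnH:7]<-1<-2(<-[C-]#[O+])(<-[C-]#[O+])<-[P:5](C(C)C)(C(C)C)CC[NH:4]1CC[P:1]2(C(C)C)C(C)C`

The propyl group, the nitrosamine unit and the pincer frame around Mn7 stay in place on both sides of this step between a manganese hydride complex and a nitrosamine ketone: `CCCN(C[C:3](C)=[O:2])N=O.[MnH:7]<-1<-2(<-[C-]#[O+])(<-[C-]#[O+])<-[P:5](C(C)C)(C(C)C)CC[NH:4]1CC[P:1]2(C(C)C)C(C)C>>CCCN(C[C@@H:3](C)[O-:2])N=O.[Mn+:7]<-1<-2(<-[C-]#[O+])(<-[C-]#[O+])<-[P:1](C(C)C)(C(C)C)CC[NH:4]2CC[P:5]1(C(C)C)C(C)C`. The two molecules make up a single complex at the start. A complete answer reads the metal first. The ligands on Mn7 at the start include two carbon monoxide ligands and an amine pincer with two diisopropylphosphino arms. Mn7 also carries H7, N4 carries H4, and P1 and P5 each form a five-membered ring with Mn7 and N4 through an ethylene link. On the ketone, C3 carries O2 and a methyl group, and a methylene link joins C3 to the nitrosamine nitrogen. By the drawing, C3-H7 forms, and Mn7-H7 breaks. In kind, the step is a hydride transfer from manganese to a carbonyl carbon, which gives an ion pair. The answer now turns to the method behind its figures. The source of the structures and energies is a neural network potential named OrbMol v2. The complex was treated as a singlet throughout.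

The forecaster saw the structures, the type of step, the method and a remark on the start, but no number. The forecaster judged H7 fairly hydridic, with the phosphine arms and the amine pushing density into an electron-rich metal and only the carbon monoxide ligands pulling it back. It reasoned that the nitrosamine group withdrew electrons through the methylene link and made C3, otherwise a modest acceptor, somewhat more electrophilic. It took the outer-sphere geometry as the decisive feature: as H7 moved to C3, O2 gained negative charge, and H4 on N4 could hold that oxygen through a strengthening hydrogen bond. The forecaster expected that bond to supply most of the stabilisation in the gas phase, where nothing else could help separate the charges. It judged the step uphill, with a cation and an alkoxide left without any bond between metal and oxygen, though the close contact of the ions and the hydrogen bond limited the cost. It placed the barrier a little above the product, reasoning that the ion pair relaxed after the saddle point as the metal vacancy and the hydrogen bond settled. For an uphill step it expected a somewhat late saddle point, with Mn7-H7 stretched and C3-H7 still well short of a finished bond.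

OrbMol v2 was fitted to ωB97M-V/def2-TZVPD; a small network trained at this level on similar steps corrected its electronic energies. The electronic energies include no zero-point energy, while a hydrogen moves in this step. The zero is the first minimum, in gas-phase electronic energy. The step faces a 14.6 kcal/mol barrier and leaves 4.0 kcal/mol for the reverse step. One arrangement and conformer of the partners was followed, and a lower one may exist. For the barrier the forecast was 14.0 kcal/mol, 0.6 kcal/mol too low. The step ends 10.6 kcal/mol above its start. The forecast of 8.0 kcal/mol for the end minus the start came out 2.6 kcal/mol too low. The step ends at an ion pair, in which O2 is held by H4 on N4. The drawing leaves it out, but at the end H7 is still held by Mn7 as well.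

The geometry is the last part of the answer, and the moving hydrogen comes first. C3-H7 is 1.66 Å at the top, and the guess of 1.60 Å for C3-H7 in the transition state ended up 0.06 Å too short. Mn7-H7 is 1.72 Å at the top, and the guess for Mn7-H7 at the saddle, 1.78 Å, lay 0.06 Å too long. Next come the ketone and the hydrogen on N4. O2···H4 is 2.12 Å at the top, and N4-H4 stands at 1.02 Å at the top. At the top O2-C3 comes to 1.25 Å. The pincer frame completes the list. Mn7-N4 measures 2.13 Å at the top, and at the top Mn7-P1 stands at 2.31 Å. Mn7-P5 is 2.27 Å at the top. No bond lengths are given for the start and the end, as too few were checked.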